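`C/[CH:6]=[CH:2]/[CH:1]=[CH2:3].Fc1cccc([CH:9]=[O:8])c1`

Both dienes end in a methylene carbon, C3, and differ at their other end, C6: the methyl member carries a methyl group there, as in `C/[CH:6]=[CH:2]/[CH:1]=[CH2:3]`, and the methylthio member a methylthio group, as in `CS/[CH:6]=[CH:2]/[CH:1]=[CH2:3]`. Their partner is the same aldehyde, `Fc1cccc([CH:9]=[O:8])c1`, whose carbonyl carbon C9 bears a fluorinated aryl ring. The methyl member's reaction, as drawn, is `C/[CH:6]=[CH:2]/[CH:1]=[CH2:3].Fc1cccc([CH:9]=[O:8])c1>>C[C@H:6]1[CH:2]=[CH:1][CH2:3][C@H:9](c2cccc(F)c2)[O:8]1`. Two bonds form, C3-C9 and C6-O8, and the drawn product holds a ring of six atoms. The varied group sits on an atom that gains a bond.

What should such a group do to the barrier? The forecaster reasoned that the aldehyde would take electrons from the diene and that the barrier should fall with a better donor on the diene. It reasoned that a methyl group would help only weakly. The forecaster thought that the sulfur lone pair of the methylthio group would push electron density into the diene and would steady positive charge building on C6. The forecaster assumed that the larger methylthio group would pay no significant extra penalty. The forecaster concluded that the methylthio member would have the lower barrier, and it guessed a size for the gap.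

The level is ωB97M-V/def2-TZVP//B3LYP-D3(BJ)/def2-SVP in the gas phase, the energies are given in electronic energy and a barrier is counted from the separated molecules, unless something else is named. The members are compared by their exo transition states, and the endo ones are left out. The blind forecast that the methylthio member would have the lower barrier holds: the barrier in electronic energy above the separated molecules at ωB97M-V/def2-TZVP//B3LYP-D3(BJ)/def2-SVP in the gas phase for the methylthio member, 22.1 kcal/mol, is lower than that for the methyl member, 23.6 kcal/mol. As to the size, the blind forecast of 2.5 kcal/mol for the gap by which the methylthio member would lie below the other, both barriers taken in electronic energy above the separated molecules at ωB97M-V/def2-TZVP//B3LYP-D3(BJ)/def2-SVP in the gas phase, came out 1.0 kcal/mol too large, which counts as a hit. From one member to the other, the barrier in electronic energy above the separated molecules at ωB97M-V/def2-TZVP//B3LYP-D3(BJ)/def2-SVP in the gas phase of the methyl member lies 1.5 kcal/mol above that of the methylthio member.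

Where does the change reach the transition state? The group stands on C6. The bond to ask about now is C6-O8. In the optimised structures, C6-O8 at the transition state of the methylthio member, 2.07 Å, is longer than that bond at the transition state of the methyl member, 1.99 Å. Bond orders are Wiberg bond orders in the IAO basis, at B3LYP-D3(BJ)/def2-SVP. For the progress of this bond, the share of its change in bond order that C6-O8 has made at the transition state of the methyl member, 39%, is larger than that at the transition state of the methylthio member, 32%.

What of the carbon-carbon bond at the methylene end of the diene? In the calculation, C3-C9 at the transition state of the methyl member, 2.08 Å, is longer than that bond at the transition state of the methylthio member, 1.99 Å. For its progress, the share of its change in bond order that C3-C9 has made at the transition state of the methylthio member, 53%, is larger than that at the transition state of the methyl member, 47%. Set against each other, at the transition state of the methylthio member, C3-C9 is further along than C6-O8. Along the path, the transition state is central in both members.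

Where does the step end? The reaction energy in electronic energy between the separate, relaxed molecules of the two sides at ωB97M-V/def2-TZVP//B3LYP-D3(BJ)/def2-SVP in the gas phase for the methyl member, -25.0 kcal/mol, is higher than that for the methylthio member, -27.4 kcal/mol.

How does the barrier go with the C6-O8 distance at the transition state?

In this pair the lower barrier in electronic energy above the separated molecules at ωB97M-V/def2-TZVP//B3LYP-D3(BJ)/def2-SVP in the gas phase goes with the longer C6-O8 distance at the transition state.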